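How far does the barrier of this step depend on the kind of calculation behind it?

Start with what sits on the reacting atoms in `O=[C:8]=[CH2:1].CS[CH:3]=[C:6]=O>>CS[C@H:3]1[C:8](=O)[CH2:1][C:6]1=O`: C1 carries two hydrogens, C3 carries one hydrogen and a methylthio group, and C8 and C6 each carry one oxygen. As drawn, from left to right, this step is a [2+2] cycloaddition of two ketenes to a cyclobutane-1,3-dione.

Take the two molecules in turn. The unsubstituted ketene, `[CH2:1]=[C:8]=O`, has its methylene end C1 double-bonded to the central carbon C8, and C8 is double-bonded to its oxygen. The methylthio ketene, `CS[CH:3]=[C:6]=O`, has the same chain of atoms with one hydrogen replaced: C3 is double-bonded to the central carbon C6, and C6 is double-bonded to its oxygen. The sulfur is bonded directly to C3, and the methyl group is bonded to the sulfur.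

Each new bond joins the end carbon of one ketene to the central carbon of the other. C1-C6 forms between the methylene end of the unsubstituted ketene and the central carbon of the methylthio ketene. C8-C3 forms between the central carbon of the unsubstituted ketene and the substituted end of the methylthio ketene. C1-C8 drops to a single bond, and C3-C6 drops to a single bond.

The product, `CS[CH:3]1[C:8](=O)[CH2:1][C:6]1=O`, has a new four-membered ring of carbon atoms. In it, C8 and C6 are carbonyl carbons, C1 is a methylene group between them, and C3 bears its hydrogen and the methylthio group between the same two carbonyl carbons.

On geometries from B3LYP-D3(BJ)/def2-SVP throughout: electronic energies in the gas phase, with barriers from the separated molecules. 13.1 kcal/mol at B3LYP-D3(BJ)/def2-SVP, 15.4 kcal/mol at B3LYP-D3(BJ)/def2-TZVP: this step's barrier moves by +2.3 kcal/mol between the two. In its class, 99 steps computed alike, the same change comes to +3.0 kcal/mol in the median and to between +1.7 kcal/mol and +4.0 kcal/mol in eight of ten: this step lies inside that span. Add the class's median to a barrier at B3LYP-D3(BJ)/def2-SVP: in eight of ten or more of these steps the sum lay within 1.3 kcal/mol of the barrier at B3LYP-D3(BJ)/def2-TZVP; on a next step of the class allow for as much. On this step itself 13.1 kcal/mol with the median added gives 16.1 kcal/mol, 0.7 kcal/mol from the 15.4 kcal/mol at B3LYP-D3(BJ)/def2-TZVP: within that allowance.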